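Question: for the step `C[SiH:6](C)[C:1](c1cccc(Cl)c1)=[O:9]>>C[SiH:6](C)[O:9][C:1]c1cccc(Cl)c1`, which bonds change between the labelled atoms, and what does the calculation give for its barrier?

On the left, Si6 carries two methyl groups and one hydrogen, and its fourth bond runs to the carbonyl carbon C1. Besides Si6, C1 bears the oxygen O9 through a double bond and a meta-chlorophenyl group, with the chlorine on the ring position once removed from the carbon that is attached to C1.

The step drawn here, read from left to right, is a 1,2-shift of silicon from carbon to oxygen in an acylsilane.

Two bonds are drawn as changing at silicon: Si6-C1 breaks, and Si6-O9 forms in the same step. C1-O9 drops to a single bond. The oxygen O9, terminal in the reactant, stands in the product as a bridge between Si6 and C1. C1 is left bonded to O9 and to the aryl ring alone, and it carries no hydrogen. The product is drawn as a carbene with a silyloxy group on the carbene carbon.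

One level serves throughout, B3LYP-D3(BJ)/def2-SVP, and the energies are electronic; nothing was optimised in a solvent model: the gas-phase geometries are kept, and the energy in such a model is computed on them as they are; as its zero a barrier has the reactant at its lowest located minimum. This step's barrier is 36.5 kcal/mol in the gas phase and 37.1 kcal/mol in a conductor-like polarizable continuum model of toluene, and the shift is +0.6 kcal/mol. Across the 105 steps counted in this class, the same change of medium shifts the barrier by +0.5 kcal/mol in the median, and by +0.1 kcal/mol to +0.9 kcal/mol in eight of ten; this step, itself counted, lies within that span. If a further step of this class is in question, the barrier in the conductor-like model of toluene is estimated as the one in the gas phase plus 0.5 kcal/mol, in most cases within 0.4 kcal/mol, the span's greatest distance from the median; the margin speaks of the shift alone and leaves open whether the continuum model is right; more than half of the median shift is margin here (0.4 kcal/mol of 0.5 kcal/mol): the direction carries to a further step, the size much less so. This step's barrier by the rule is 36.5 kcal/mol plus 0.5 kcal/mol, which is 37.0 kcal/mol; the calculation in the conductor-like model of toluene gives 37.1 kcal/mol; the two lie 0.1 kcal/mol apart, inside the margin; with nothing added the gap would be 0.6 kcal/mol.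

How often such an estimate holds was counted on some computed cases of the class; for further cases it may hold less often.

On the same geometries the more reliable ωB97M-V/def2-TZVP gives this step a gas-phase barrier of 29.5 kcal/mol.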